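`C[Se@:4](=[O:7])[CH2:9][CH2:5]c1cccc(F)c1`

Notes to self, reading the structures as drawn. Selenium, Se4, carries a methyl group, a doubly bonded oxygen O7 and the chain carbon C9, and the drawing gives it a stereo mark. C9 is a methylene group joined to Se4 and to C5. C5 is a second methylene group: it carries H5, one further hydrogen and an aryl ring, a benzene ring with a fluorine meta to the chain. Counted from selenium, C9 is the alpha carbon and C5 the beta carbon. The oxygen and the hydrogen H5 therefore sit on atoms joined through the short chain Se4, C9, C5.

The reaction as drawn: `C[Se@:4](=[O:7])[CH2:9][CH2:5]c1cccc(F)c1>>C[Se:4][OH:7].Fc1cccc([CH:5]=[CH2:9])c1`. The step drawn here, read from left to right, is a selenoxide syn elimination.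

There is one reactant on the left and two neutral products on the right, and no formal charge is drawn on either side. Five named atoms take part: Se4, O7, C9, C5 and H5. One bond forms, two break, and two change their order. H5-C5 breaks and H5-O7 forms: H5 moves from carbon to oxygen, and the other hydrogen stays on C5. C9-Se4 breaks, and the organic chain parts from selenium. C5-C9 rises to a double bond. The aryl ring now bears a vinyl group, with C5 holding the ring and one hydrogen, and C9 a terminal methylene. Selenium is left with its methyl group and O7, now drawn with a single bond to it and carrying the former H5, and the stereo mark is gone. The fluorine and the ring carbons take part in none of these changes.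

The geometries come from B3LYP-D3(BJ)/def2-SVP; the barriers, electronic energies in the gas phase, count from the reactant at its lowest located minimum. +0.9 kcal/mol: by so much this step's barrier moves from B3LYP/def2-SVP, 17.4 kcal/mol, to B3LYP-D3(BJ)/def2-SVP, 18.3 kcal/mol. The 35 steps of its class computed alike show +0.6 kcal/mol in the median for that change, eight of ten between -0.1 kcal/mol and +0.9 kcal/mol: this step lies at the upper edge of that span. What to allow for on a next step of this class computed alike: 0.7 kcal/mol around the barrier at B3LYP/def2-SVP with the class's median added, as in eight of ten or more of these steps. For this step too the sum came within the allowance: 18.0 kcal/mol, 0.3 kcal/mol from its barrier at B3LYP-D3(BJ)/def2-SVP; with nothing added the two barriers lie 0.9 kcal/mol apart; this step is one of the 35 steps counted.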